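`c1cc(c(Cl)cc1Nc1ncnc2cc(C#C[C:2]([N:5]3[CH2:1][CH2:4][N:8]([CH3:7])[CH2:3][CH2:6]3)(C)C)c(cc21)NC(C=C)=O)F`

Start with what hangs on the ring: N8 carries the methyl C7, and N5 carries C2, a quaternary carbon with a pair of methyl groups and an alkyne that runs out to a quinazoline, which also bears an acrylamide and an aniline ring with chlorine and fluorine on it. Here is the whole molecule: `c1cc(c(Cl)cc1Nc1ncnc2cc(C#C[C:2]([N:5]3[CH2:1][CH2:4][N:8]([CH3:7])[CH2:3][CH2:6]3)(C)C)c(cc21)NC(C=C)=O)F`. The moving part is C6-C3-N8-C4-C1-N5, and the N5-C6 bond joins its ends into the ring. No bond forms or breaks: this is a piperazine ring leaving its chair. Walking the labels, N5 and N8 sit opposite each other, with C1 and C4 on one side and C6 and C3 on the other. The source of the energies and structures is OrbMol v2 (a neural network potential). C7 on N8 is axial and C2 on N5 is equatorial in the starting chair.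

The forecaster began from a plain piperazine: with nitrogens in the ring there were fewer hydrogen contacts than in an all-carbon ring, and the torsions looked softer, with a twist-boat well above the best chair and a half-chair-like crossing somewhat beyond it. The start here was not that best chair, the forecaster reasoned, as the axial C7 on N8 had gauche contacts with axial hydrogens and already sat raised. Much of that strain was expected to ease as the ring flattened and twisted and C7 swung to a splayed position, trimming both the apparent barrier and the endpoint. C2 on N5 looked roughly equatorial, with its geminal methyls crowding C1 and C6 and flattening N5 a little, and it seemed able to stay pseudo-equatorial in the twist-boat at little cost. The slim alkyne and the distant quinazoline and acrylamide were taken as spectators, apart from small dispersion effects. The forecaster thus settled on a barrier a little below the usual ring-flip value and a twist-boat sitting well above the axial chair.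

Now the calculation. The ring begins as a chair and ends as a twist-boat. Gas-phase electronic energy is meant, measured from the first minimum. The ring has to cross an 11.5 kcal/mol barrier. The barrier belongs to a single starting conformer. The forecast of 8.5 kcal/mol for the barrier came out 3.0 kcal/mol too low. The step ends 5.4 kcal/mol above its start, and the twist-boat then faces a barrier of 6.1 kcal/mol for the way back. The guess for end minus start, 4.0 kcal/mol, was 1.4 kcal/mol too low.

Then the nitrogens, with N5 as the atom holding C2 and N8 as the atom holding C7. In the chair the total of the bond angles around N5 is about 340°, at the saddle point 354°, in the twist-boat about 340°. The total of the bond angles around N8 is about 335° in the chair, 337° at the transition state and about 335° in the twist-boat. The potential was trained to match ωB97M-V in def2-TZVPD. A chair with an axial group need not be the lower of the ring's two chairs. The step stops before the other chair, which was not computed.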